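How far apart do the two calculated barriers of this step lie, and what do I allow for on a next step like it? Start with the drawing, `Clc1cccc([C@@H:6]2[CH:8]=[CH:4][CH2:3][CH:2]=[CH:1]2)c1>>Clc1cccc(-[c:6]2[cH:8][cH:4][cH:3][cH:2][cH:1]2)c1.[H][H]`: C6 carries H6 and a meta-chlorophenyl group, and C3 carries H3 and a second hydrogen. As drawn, from left to right, this step is a loss of dihydrogen from a cyclohexa-1,4-diene to an arene. The reactant holds a six-membered carbon ring with two double bonds. Those double bonds lie between C8 and C4 and between C2 and C1. C6 is joined to C8 and C1, and C3 is joined to C4 and C2, which places a double bond on each side of both saturated carbons. Two bonds break, C6-H6 and C3-H3, and the two hydrogens leave as a single molecule through the new H6-H3 bond. Within the ring, C6-C8, C6-C1, C4-C3 and C3-C2 gain double-bond character, while C8-C4 and C2-C1 lose double-bond character. What is new in `Clc1cccc(-[c:6]2[cH:8][cH:4][cH:3][cH:2][cH:1]2)c1` is the benzene ring on those six carbons, where C6 bears the chlorophenyl group and C3 bears one hydrogen. Both barriers are electronic energies in the gas phase, counted from the reactant at its lowest located minimum, on geometries from B3LYP-D3(BJ)/def2-SVP. This step's barrier reads 45.3 kcal/mol at B3LYP-D3(BJ)/def2-SVP and 45.6 kcal/mol at B3LYP-D3(BJ)/def2-TZVP, a move by +0.3 kcal/mol. The 100 steps of its class computed alike show +0.4 kcal/mol in the median for that change, eight of ten between +0.2 kcal/mol and +0.6 kcal/mol: this step lies inside that span. What carries over to a next step computed alike is the barrier at B3LYP-D3(BJ)/def2-SVP plus the class's median, with an allowance of 0.2 kcal/mol, as an estimate of the barrier at B3LYP-D3(BJ)/def2-TZVP: the sum lay that near in eight of ten or more of the steps counted. Taken as it is, this step's barrier at B3LYP-D3(BJ)/def2-SVP misses the one at B3LYP-D3(BJ)/def2-TZVP by 0.3 kcal/mol; the sum with the median, 45.7 kcal/mol, is 0.1 kcal/mol off, within the allowance. This step is itself among the 100 steps counted.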